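The bonds that have to be made and broken are named by the atom labels of `C[C@@]12C[O:4][C@@H:5]1[CH2:2]2>>CC1([CH3:2])C[O+:4]=[C-:5]1`. By its class are meant the steps of two public data sets, computed anew, that share its pattern of bonds formed, broken and changed in order between the same elements.

The reactant, `C[C@@]12C[O:4][C@@H:5]1[CH2:2]2`, is a fused bicycle with five ring atoms. A four-membered ring holds O4, C5, a methylene carbon and a quaternary carbon, and a three-membered ring holds C2, C5 and that same quaternary carbon. The two rings share the bond between C5 and the quaternary carbon. The quaternary carbon also carries a methyl group. C5 is bonded to O4, C2, H5 and the quaternary carbon. C2 is a methylene carbon, bonded to C5 and to the quaternary carbon. O4 is bonded to C5 and to the methylene carbon of the four-membered ring. The quaternary carbon and C5 are stereocentres as drawn, and the molecule carries no formal charge.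

Four bonds change in this step: C2-H5 forms, C5-H5 breaks, C2-C5 breaks, and C5-O4 rises to a double bond. The methyl group and the methylene carbon of the four-membered ring have no bond on this list.

The product, `CC1([CH3:2])[C-:5]=[O+:4]C1`, is an isomer of the reactant and is neutral overall. Its three-membered ring is gone, and C2 is now a methyl group, which gives the quaternary carbon a pair of methyl groups and leaves it no longer a stereocentre. O4 bears a formal positive charge, and C5 bears a formal negative charge and no hydrogen.

Gas phase, electronic energies, barriers from the minimum at the reactant end of the path; the geometries come from B3LYP-D3(BJ)/def2-SVP. The barrier of this step: 56.4 kcal/mol at M06-2X/def2-TZVP; 54.0 kcal/mol at ωB97M-V/def2-TZVP; the move, -2.4 kcal/mol. For that change the class's median is -0.8 kcal/mol over 223 steps computed alike; eight of ten lie between -2.2 kcal/mol and -0.2 kcal/mol; this step lies under the lower end of that span. Add the class's median to a barrier at M06-2X/def2-TZVP: in eight of ten or more of these steps the sum lay within 1.4 kcal/mol of the barrier at ωB97M-V/def2-TZVP; on a next step of the class allow for as much. For this step the sum did not come within the allowance: 55.6 kcal/mol, 1.6 kcal/mol from its barrier at ωB97M-V/def2-TZVP; taken as it is, the barrier at M06-2X/def2-TZVP misses that at ωB97M-V/def2-TZVP by 2.4 kcal/mol; this step is one of the 223 steps counted.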